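`Clc1cccc([C:3]#[N+:9][O-:4])c1.C[C:2]#[CH:8]`

What does putting an ethoxy group in place of a methyl group on C2 of the alkyne do to the barrier of this ring closure and to its transition state? The methyl member is drawn as `Clc1cccc([C:3]#[N+:9][O-:4])c1.C[C:2]#[CH:8]>>C[c:2]1[o:4][n:9][c:3](-c2cccc(Cl)c2)[cH:8]1`, and the ethoxy member as `Clc1cccc([C:3]#[N+:9][O-:4])c1.CCO[C:2]#[CH:8]>>CCO[c:2]1[o:4][n:9][c:3](-c2cccc(Cl)c2)[cH:8]1`. In both, the chlorophenyl ring is attached to C3, and C3 is bonded to N9, which carries O4. The alkyne partner has C8 at its end, bearing one hydrogen, and C2 at its inner position, bearing the group that varies. Two bonds form, C3-C8 and O4-C2, and they close a ring of five atoms: C2, O4, N9, C3 and C8. The change stands directly on a reacting atom, one that gains a bond: the methyl member has a carbon attached to C2, the ethoxy member an oxygen.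

From these structures the forecaster reasoned that C3 would be the electrophilic end of the dipole and O4 the nucleophilic end. It reasoned that an alkyne with electron density on C8 and a positively polarised C2 would suit such a dipole. The forecaster expected the ethoxy group to push electron density onto C8 and leave C2 positively polarised. It expected the methyl group to act as a weak donor only. The forecaster concluded that the electronic effect of the group would decide, and that the ethoxy member would have the lower barrier. It guessed a size for that gap as well.

Unless the sentence names something else, read every energy as electronic energy at ωB97M-V/def2-TZVP on geometries from B3LYP-D3(BJ)/def2-SVP in the gas phase and every barrier as measured from the separated molecules. The blind forecast that the ethoxy member would have the lower barrier holds: the barrier in electronic energy above the separated molecules at ωB97M-V/def2-TZVP//B3LYP-D3(BJ)/def2-SVP in the gas phase for the ethoxy member, 13.1 kcal/mol, is lower than that for the methyl member, 14.6 kcal/mol. On the size of the difference, the blind forecast of 3.0 kcal/mol for the gap by which the ethoxy member would lie below the other, both barriers taken in electronic energy above the separated molecules at ωB97M-V/def2-TZVP//B3LYP-D3(BJ)/def2-SVP in the gas phase, came out 1.5 kcal/mol too large, which counts as a hit. Read from one member to the other in the calculation, the barrier in electronic energy above the separated molecules at ωB97M-V/def2-TZVP//B3LYP-D3(BJ)/def2-SVP in the gas phase of the ethoxy member lies 1.5 kcal/mol below that of the methyl member. For comparison, the barrier in electronic energy above the separated molecules at B3LYP-D3(BJ)/def2-SVP in the gas phase for the methyl member, 10.4 kcal/mol, is higher than that for the ethoxy member, 7.2 kcal/mol.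

Next come the two transition states, one bond at a time. The varied group stands on C2. The next bond to ask about is O4-C2, which closes on that carbon. O4-C2 at the transition state of the methyl member, 2.42 Å, is shorter than that bond at the transition state of the ethoxy member, 2.79 Å. The other new bond, C3-C8, joins the end of the alkyne to the carbon that carries the chlorophenyl ring. C3-C8 at the transition state of the methyl member, 2.21 Å, is longer than that bond at the transition state of the ethoxy member, 2.14 Å.

By bond order is meant the Wiberg bond order in the IAO basis, at B3LYP-D3(BJ)/def2-SVP. In that measure, the two members are about the same in the share of its change in bond order that C3-C8 has made and the share of its change in bond order that O4-C2 has made, all at the transition state. For the place of the saddle point on the path, the transition state is early in both members. At the end of the step stands the product, and the reaction energy in electronic energy between the separate, relaxed molecules of the two sides at ωB97M-V/def2-TZVP//B3LYP-D3(BJ)/def2-SVP in the gas phase for the methyl member, -86.1 kcal/mol, is higher than that for the ethoxy member, -95.0 kcal/mol.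

Does the C3-C8 distance at the transition state go along with the barrier in this pair?

In this pair the lower barrier in electronic energy above the separated molecules at ωB97M-V/def2-TZVP//B3LYP-D3(BJ)/def2-SVP in the gas phase goes with the shorter C3-C8 distance at the transition state.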